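I start from the drawing: `O=[C:7]=[CH:3]/[CH:9]=[C:8](/c1ccc(Cl)cc1)[CH:2]=[CH2:5]>>O=[C:7]1[CH2:5][CH:2]=[C:8](c2ccc(Cl)cc2)[CH:9]=[CH:3]1`. C7 is the ketene carbon, with the oxygen on it. C3 is its neighbour and bears one hydrogen. C5 is a methylene end, bonded to C2. C8 carries the chlorophenyl group and stands between C9 and C2. So the chain runs C7, C3, C9, C8, C2, C5, and its two ends are C7 and C5.

Which bonds must change? I read them off the two sides. C7-C5 forms. C7-C3 drops to a single bond. C3-C9 rises to a double bond. C9-C8 drops to a single bond. C8-C2 rises to a double bond. C2-C5 drops to a single bond. The product has a six-membered ring. C7 stays bonded to the oxygen, and C8 still carries the chlorophenyl group. C5 is now a ring methylene between C7 and C2.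

As drawn, from left to right, this step is a six-electron ring closure of a dienylketene to a cyclohexa-2,4-dienone.

Now the energies. The saddle point and the minima on both sides were optimised at B3LYP-D3(BJ)/def2-SVP. Every other level is a single point on those structures. Unless something else is named, an energy here is an electronic energy at B3LYP-D3(BJ)/def2-SVP in the gas phase, and a barrier is counted from the minimum at the reactant end of the path. How high is the barrier at each level? How far does each level stand from the geometry's own?

I go one functional at a time, one basis set at a time. The calculation assigns this step a 6.8 kcal/mol barrier in electronic energy above the minimum at the reactant end of the path at B3LYP-D3(BJ)/def2-SVP in the gas phase. Next comes a 7.8 kcal/mol barrier in electronic energy above the minimum at the reactant end of the path at B3LYP-D3(BJ)/def2-TZVP//B3LYP-D3(BJ)/def2-SVP in the gas phase. I turn to the second functional and note a 6.0 kcal/mol barrier in electronic energy above the minimum at the reactant end of the path at PBE0-D3(BJ)/def2-SVP//B3LYP-D3(BJ)/def2-SVP in the gas phase. Its partner entry is a 6.5 kcal/mol barrier in electronic energy above the minimum at the reactant end of the path at PBE0-D3(BJ)/def2-TZVP//B3LYP-D3(BJ)/def2-SVP in the gas phase. The third functional brings a 9.8 kcal/mol barrier in electronic energy above the minimum at the reactant end of the path at ωB97X-D/def2-SVP//B3LYP-D3(BJ)/def2-SVP in the gas phase.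

What about the energy between the two ends? I keep the same order. The step carries a reaction energy in electronic energy between the minima at the two ends of the path at B3LYP-D3(BJ)/def2-SVP in the gas phase that comes to -28.2 kcal/mol. Next I have a reaction energy in electronic energy between the minima at the two ends of the path at B3LYP-D3(BJ)/def2-TZVP//B3LYP-D3(BJ)/def2-SVP in the gas phase that comes to -25.9 kcal/mol. Then I write down a reaction energy in electronic energy between the minima at the two ends of the path at PBE0-D3(BJ)/def2-SVP//B3LYP-D3(BJ)/def2-SVP in the gas phase that comes to -32.2 kcal/mol. After that stands a reaction energy in electronic energy between the minima at the two ends of the path at PBE0-D3(BJ)/def2-TZVP//B3LYP-D3(BJ)/def2-SVP in the gas phase that comes to -30.4 kcal/mol. The list closes with a reaction energy in electronic energy between the minima at the two ends of the path at ωB97X-D/def2-SVP//B3LYP-D3(BJ)/def2-SVP in the gas phase that comes to -31.3 kcal/mol.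

Now I take the shifts of the barrier, level by level, in that same order. First, set against B3LYP-D3(BJ)/def2-SVP, B3LYP-D3(BJ)/def2-TZVP//B3LYP-D3(BJ)/def2-SVP moves the barrier, counted from the minimum at the reactant end of the path, by 1.0 kcal/mol, which counts as about the same, both in electronic energy in the gas phase. Next, set against B3LYP-D3(BJ)/def2-SVP, PBE0-D3(BJ)/def2-SVP//B3LYP-D3(BJ)/def2-SVP moves the barrier, counted from the minimum at the reactant end of the path, by 0.8 kcal/mol, which counts as about the same, both in electronic energy in the gas phase. Then, set against B3LYP-D3(BJ)/def2-SVP, PBE0-D3(BJ)/def2-TZVP//B3LYP-D3(BJ)/def2-SVP moves the barrier, counted from the minimum at the reactant end of the path, by 0.3 kcal/mol, which counts as about the same, both in electronic energy in the gas phase. Finally, set against B3LYP-D3(BJ)/def2-SVP, ωB97X-D/def2-SVP//B3LYP-D3(BJ)/def2-SVP raises the barrier, counted from the minimum at the reactant end of the path, by 3.0 kcal/mol, both in electronic energy in the gas phase.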